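Start with the drawing: `Clc1cccc([N:6]=[N+:1]=[N-:8])c1.C[C:3]#[CH:9]>>C[c:3]1[n:8][n:1][n:6](-c2cccc(Cl)c2)[cH:9]1`. On the azide, the aryl ring, with its chlorine meta to the azide group, sits on N6. N1 is the middle nitrogen, with the formal plus charge, and N8 is the bare end of the chain, with the formal minus charge. On the alkyne, C3 bears the methyl group and C9 bears a hydrogen. Two bonds form, N6-C9 and N8-C3, so the aryl-bearing nitrogen ends up joined to the hydrogen-bearing carbon and the bare nitrogen end joined to the methyl-bearing carbon. The product carries a five-membered ring of three nitrogens and two carbons. In that ring, C9 with its hydrogen stands between the methyl-bearing carbon and the aryl-bearing nitrogen.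

As drawn, from left to right, this step is a 1,3-dipolar cycloaddition of an azide to an alkyne.

The saddle point of this step and the minima on both sides were optimised at B3LYP-D3(BJ)/def2-SVP. Every other level here is a single point on those structures. When I read a barrier in a paper, I want to know which level it belongs to. How high is this barrier? How far does the number differ from level to level? What is the reaction energy at each of them?

Unless something else is named, barriers are counted from the separated molecules and given in electronic energy, in the gas phase, at B3LYP-D3(BJ)/def2-SVP.

Take the swaps before the values. Begin with the level that sits nearest by name. From B3LYP-D3(BJ)/def2-SVP to B3LYP/6-31G(d)//B3LYP-D3(BJ)/def2-SVP the barrier, counted from the separated molecules, rises by 3.3 kcal/mol; both barriers are in electronic energy in the gas phase. Next comes a change of functional on the same basis set. From B3LYP-D3(BJ)/def2-SVP to PBE0-D3(BJ)/def2-SVP//B3LYP-D3(BJ)/def2-SVP the barrier, counted from the separated molecules, moves by 0.0 kcal/mol: the two values count as about the same; both barriers are in electronic energy in the gas phase. Then comes that functional name again, with a different basis set. From B3LYP-D3(BJ)/def2-SVP to PBE0-D3(BJ)/def2-TZVP//B3LYP-D3(BJ)/def2-SVP the barrier, counted from the separated molecules, rises by 2.6 kcal/mol; both barriers are in electronic energy in the gas phase. Last comes a third functional, on the basis set of the optimisation. From B3LYP-D3(BJ)/def2-SVP to ωB97X-D/def2-SVP//B3LYP-D3(BJ)/def2-SVP the barrier, counted from the separated molecules, rises by 4.3 kcal/mol; both barriers are in electronic energy in the gas phase.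

Now the barriers themselves, in the same order. The reference point for every swap is a barrier of 15.0 kcal/mol above the separated molecules, in electronic energy at B3LYP-D3(BJ)/def2-SVP in the gas phase. The first swap gives a barrier of 18.3 kcal/mol above the separated molecules, in electronic energy at B3LYP/6-31G(d)//B3LYP-D3(BJ)/def2-SVP in the gas phase. The second swap gives a barrier of 15.0 kcal/mol above the separated molecules, in electronic energy at PBE0-D3(BJ)/def2-SVP//B3LYP-D3(BJ)/def2-SVP in the gas phase. The third swap brings a barrier of 17.6 kcal/mol above the separated molecules, in electronic energy at PBE0-D3(BJ)/def2-TZVP//B3LYP-D3(BJ)/def2-SVP in the gas phase. The last swap brings a barrier of 19.3 kcal/mol above the separated molecules, in electronic energy at ωB97X-D/def2-SVP//B3LYP-D3(BJ)/def2-SVP in the gas phase.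

That leaves the far end of the path, the finished ring against the azide and the alkyne, in the same order of levels. The reference point here is a reaction energy of -70.1 kcal/mol between the separate, relaxed molecules of the two sides, in electronic energy at B3LYP-D3(BJ)/def2-SVP in the gas phase. The first swap gives a reaction energy of -66.9 kcal/mol between the separate, relaxed molecules of the two sides, in electronic energy at B3LYP/6-31G(d)//B3LYP-D3(BJ)/def2-SVP in the gas phase. The second swap gives a reaction energy of -79.1 kcal/mol between the separate, relaxed molecules of the two sides, in electronic energy at PBE0-D3(BJ)/def2-SVP//B3LYP-D3(BJ)/def2-SVP in the gas phase. The third swap brings a reaction energy of -73.7 kcal/mol between the separate, relaxed molecules of the two sides, in electronic energy at PBE0-D3(BJ)/def2-TZVP//B3LYP-D3(BJ)/def2-SVP in the gas phase. The last swap brings a reaction energy of -76.7 kcal/mol between the separate, relaxed molecules of the two sides, in electronic energy at ωB97X-D/def2-SVP//B3LYP-D3(BJ)/def2-SVP in the gas phase. Outside that comparison, ωB97M-V/def2-TZVP, which benchmarks usually find more accurate, gives this step a barrier of 20.8 kcal/mol and a reaction energy of -70.7 kcal/mol on the same geometries.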